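`[CoH:4]<-1(<-[C-]#[O+])(<-[CH:3](C[C@H](c2ccccc2)Nc2cccc3c2cccc3)=[CH2:1]1)(<-[C-:5]#[O+])<-[C-]#[O+]`

The organic partner is a terminal alkene, held side-on on cobalt through C1 and C3, and its chain ends at a carbon bearing a phenyl group and a naphthylamino group. Here's the step, a cobalt carbonyl hydride going to a cobalt alkyl: `[CoH:4]<-1(<-[C-]#[O+])(<-[CH:3](C[C@H](c2ccccc2)Nc2cccc3c2cccc3)=[CH2:1]1)(<-[C-:5]#[O+])<-[C-]#[O+]>>[Co:4]([CH2:1][CH2:3]C[C@H](c1ccccc1)Nc1c2ccccc2ccc1)(<-[C-]#[O+])(<-[C-:5]#[O+])<-[C-]#[O+]`. What happens here is an insertion of an alkene into a cobalt-hydrogen bond that gives the linear alkyl. Besides H4 and the alkene, in the starting complex Co4 bears three carbon monoxide ligands. The source of energies and coordinates is a neural network potential, OrbMol v2; OrbMol v2 was fitted to ωB97M-V/def2-TZVPD, and a small network taught at this level on like steps corrected geometries and energies alike. C3-H4 forms, and Co4-H4 and Co4-C3 pass into an agostic contact. The alkene starts lined up with the bond from Co4 to H4. At the start C5 stands opposite H4 on Co4, and at the end it stands beside H4.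

The forecaster had the drawing, the kind of step, the method and a note on the starting form, and no number. The forecaster saw a saturated metal hydride whose alkene needed almost no reorganisation. It reasoned that the carbonyl C5, a strong acceptor, weakened and polarised Co4-H4 and made H4 mobile. It judged that the carbonyls left little electron density on cobalt, so back-donation to the alkene stayed modest and the alkene was readily pushed toward migration. It expected a small barrier, though not a negligible one, because hydrogen went to the more substituted carbon C3 and the substituent there added some steric cost. It placed the saddle point fairly early to middling, with Co4-H4 stretched only modestly, C3-H4 still long and some agostic character already developing. It reasoned that the unsaturated alkyl recovered through an agostic contact from C3-H4 or through weak contact with the nitrogen or an aromatic ring of the side chain. It expected a modest exothermicity from trading the Co4-H4 and alkene bonds for a Co4-C1 and a C3-H4 bond.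

Now for the calculation. The scale is gas-phase electronic energy, from the starting form. The computation yields a 1.9 kcal/mol barrier. A single starting conformer stands behind the barrier. The guess for the barrier, 5.0 kcal/mol, lay 3.1 kcal/mol too high. The step ends 7.6 kcal/mol below its start. The guess for the end minus the start, -6.0 kcal/mol, turned out 1.6 kcal/mol too high.

Next, the geometry. C3-H4 passes from 1.65 Å at the top of the barrier to 1.17 Å in the final form. The guess for C3-H4 at the saddle point, 1.72 Å, was 0.07 Å too long. At the top of the barrier Co4-H4 comes to 1.49 Å; it is 1.48 Å in the starting form and 1.75 Å in the final form. The guess for Co4-H4 at the transition state, 1.55 Å, proved 0.06 Å too long. Co4-C3 runs from 2.24 Å through 2.15 Å at the top of the barrier to 2.24 Å. C3-C1 runs from 1.36 Å in the starting form to 1.40 Å at the top of the barrier and to 1.50 Å in the final form. At the top of the barrier Co4-C1 is 2.08 Å, in the final form 1.96 Å. The angle C1-Co4-H4 is 89° at the top of the barrier, and the angle Co4-H4-C3 is 86° at the top of the barrier. The drawing omits it, but at the end H4 and C3 are still held by Co4, an agostic contact.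

Worth keeping in mind when rereading these notes: one barrier of the step, forward or back, lies near the error of the method. Zero-point energy is missing from the electronic energies, while a hydrogen moves in this step. All three points were treated with paired spins, as a singlet. Forms with the ligands rearranged were not computed. No other reactive group of the molecule was examined. Which carbon ends on cobalt was set by the drawing and not found by the calculation.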